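`CC(C)[C@@H:4]([CH2:9][CH:7]=[CH2:3])[CH:1]=[CH2:6]>>CC(C)/[CH:4]=[CH:1]/[CH2:6][CH2:3][CH:7]=[CH2:9]`

`CS[C@H:4]([CH2:9][CH:7]=[CH2:3])[CH:1]=[CH2:6]>>CS/[CH:4]=[CH:1]/[CH2:6][CH2:3][CH:7]=[CH2:9]`

The two reactions shown share their class: either one, taken from left to right as drawn, is a Cope rearrangement.

In the isopropyl member and the methylthio member alike, the same six labelled carbons carry the change: C1, C3, C4, C6, C7 and C9. On the left-hand side of each, C4 is a branch point with two arms: a vinyl arm through C1, with its double bond at C1-C6, and an allyl arm through C9, with its double bond at C3-C7. The right-hand side of each is an unbranched chain of these six carbons, with a double bond at each of its two ends of the drawing's change. C3-C6 forms and C9-C4 breaks. C4-C1 rises to a double bond, as does C7-C9, while C1-C6 and C3-C7 each drop to a single bond. The one group that is changed stands on C4, an atom whose bonds change, on both sides: isopropyl in the isopropyl member, methylthio in the methylthio member. On the left-hand side C4 is one end of the C9-C4 bond; on the right-hand side it is one end of the C4-C1 double bond.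

Both reaction energies are defined alike: the difference between the reactant and the product, each at its lowest located minimum, with the left-hand side subtracted; neither kind of energy has structures of its own: structures and harmonic frequencies are those of B3LYP-D3(BJ)/def2-SVP; neither the level nor the medium changes: each number is a reaction energy at B3LYP-D3(BJ)/def2-SVP in the gas phase; lower means further towards the negative; at 1.0 kcal/mol or less apart, two reaction energies are too close to call; each free energy is that of ideal gases at 1 atm and 298.15 K.

The isopropyl member's reaction energy in electronic energy amounts to -2.6 kcal/mol, the methylthio member's to -2.4 kcal/mol; neither is named as the lower, since 0.2 kcal/mol is too close to call.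

The reaction energies in free energy are -3.7 kcal/mol (the isopropyl member) and -2.2 kcal/mol (the methylthio member); the isopropyl member's reaction energy is the lower of the two, by 1.5 kcal/mol.

Run the methylthio member's reaction forwards and the isopropyl member's backwards, on paper: the energy of that exchange is the methylthio member's reaction energy less the isopropyl member's.

The isopropyl member's reaction energy shifts by -1.1 kcal/mol between electronic energy and free energy; the methylthio member's shifts by +0.2 kcal/mol; with its sign, the difference is +0.2 kcal/mol before and +1.5 kcal/mol after the change, 1.3 kcal/mol apart.

Within the class (218 counted pairs from 172 reactions), the median sizes are 0.6 kcal/mol for the shift of a reaction energy and 0.7 kcal/mol for the change of a difference; in eight pairs out of ten the change stays at 1.1 kcal/mol or less; 157 pairs can be ranked in electronic energy, and in free energy the ranking is unchanged in 135, reversed in none and lost, as too close, in 22; this pair was itself counted.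

If a further pair from the class is to be judged, estimate the difference in free energy by the one in electronic energy; eight times out of ten the two lie within 1.1 kcal/mol; the ranking is kept in 135 of 157 ranked pairs; for a single reaction energy the median shift, 0.6 kcal/mol, is not above the 0.7 kcal/mol by which a difference changes; the counts compare one setting with the other and give no verdict on the harmonic treatment.

In this pair the difference changes by 1.3 kcal/mol, outside the rule's 1.1 kcal/mol; no ranking can be given in electronic energy; in free energy the isopropyl member is the lower.

How often such an estimate holds was counted on some computed cases of the class; for further cases it may hold less often.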